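Which bonds have to be made and broken in `CC(=O)OC[S@:2]([CH2:5][CH:8]=[CH2:1])=[N:9]C(C)=O>>CC(=O)OC[S:2][N:9](C(C)=O)[CH2:1][CH:8]=[CH2:5]`? The new bond is C1-N9, and the bond that is gone is C5-S2.

As drawn, from left to right, this step is a [2,3] rearrangement of an allyl sulfilimine to an N-allyl sulfenamide.

What is the molecule on the left? Its centre is S2, which carries three partners: an acetoxymethyl group, the allyl chain through C5, and N9 through a drawn double bond. N9 bears an acetyl group. In the allyl chain, C5 is a methylene carbon bonded to S2, C8 is the middle carbon with one hydrogen, and C1 is the terminal methylene carbon, joined to C8 by the double bond. S2 is drawn with a defined configuration.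

What is the molecule on the right? S2 has two partners here, the acetoxymethyl group and N9, and both links are single bonds. N9 carries three partners: S2, the acetyl group and C1. C1 is a methylene carbon bonded to N9, and C5 is the terminal methylene carbon of the chain.

What happens inside the three-carbon chain? C1-C8 drops to a single bond. C8-C5 rises to a double bond.

The comparison is of electronic energies in the gas phase; each reaction energy is taken between the reactant and the product, each at its lowest located minimum; both levels are run on one set of geometries, from B3LYP-D3(BJ)/def2-SVP.

From B3LYP-D3(BJ)/def2-SVP to B3LYP-D3(BJ)/def2-TZVP this step's reaction energy goes from -31.1 kcal/mol to -22.6 kcal/mol, a shift of +8.5 kcal/mol.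

Within the class, over 70 counted steps, the shift has a median of +8.7 kcal/mol, eight of ten from +7.9 kcal/mol to +9.6 kcal/mol; this step, one of those counted, lies inside that span.

With a further step of this class in hand, its reaction energy at B3LYP-D3(BJ)/def2-SVP plus 8.7 kcal/mol stands for the one at B3LYP-D3(BJ)/def2-TZVP; 0.9 kcal/mol is the margin, as far as that span reaches from the median; that margin is on the change of level alone.

On this step: -31.1 kcal/mol plus 8.7 kcal/mol gives -22.4 kcal/mol, against -22.6 kcal/mol at B3LYP-D3(BJ)/def2-TZVP; the difference, 0.2 kcal/mol, is inside the margin; without the median shift the two values lie 8.5 kcal/mol apart.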